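`Brc1cc(-c2nnc(-c3c[c:1]([Br:2])c(Br)[nH]3)o2)[nH]c1Br.[Cu:3]<-1(<-[n]2ccc(cc2-c2[n]1ccc(C(C)(C)C)c2)C(C)(C)C)[N:4]1CCCC1=O`

Both pyridine nitrogens of a bipyridine and the lactam nitrogen N4 sit next to the copper atom Cu3, in the step drawn here: `Brc1cc(-c2nnc(-c3c[c:1]([Br:2])c(Br)[nH]3)o2)[nH]c1Br.[Cu:3]<-1(<-[n]2ccc(cc2-c2[n]1ccc(C(C)(C)C)c2)C(C)(C)C)[N:4]1CCCC1=O>>[Cu:3]<-1(<-[n]2ccc(cc2-c2cc(cc[n]21)C(C)(C)C)C(C)(C)C)([N:4]1CCCC1=O)([c:1]1c(Br)[nH]c(-c2nnc(-c3[nH]c(Br)c(c3)Br)o2)c1)[Br:2]`. At the start Cu3 carries di-tert-butylbipyridine and a deprotonated pyrrolidinone. A neural network potential named OrbMol v2 provided energies and coordinates. In the drawing an arrow marks a bond for which the ligand gives both electrons, and that mark stands on both pyridine nitrogens, while N4 holds Cu3 by an ordinary bond. The lactam ring closes on N4, with its carbonyl carbon bonded directly to N4. As drawn, the step is an oxidative addition of an aryl halide to a neutral copper complex. In the halide partner an oxadiazole ring joins two dibromopyrrole rings, each through the carbon beside its ring nitrogen. C1 sits in one of these pyrroles, with Br2 on it and a second bromine on the neighbouring carbon. In the drawing Cu3-C1 and Cu3-Br2 form while C1-Br2 breaks. The bipyridine and N4 stay on Cu3 on both sides of the drawing.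

What does the drawing leave open? Are the two molecules separate at the start? The two molecules form one complex at the start. Is the aryl halide on Cu3 from the outset? The aryl halide is not yet bound to Cu3 at the start, and its approach is part of the climb. Which spin state do the points carry? All three points were computed with paired spins, as a singlet. This is one step of the cycle, from a complex taken as already formed.

How far has Br2 moved from C1 along the path? C1-Br2 reads 2.21 Å in the transition state, against 1.87 Å at the start and 2.94 Å at the end. How does the metal take up the departing atoms? Cu3-C1 is 2.05 Å at the saddle and 1.88 Å at the end. Cu3-Br2 moves from 2.37 Å at the saddle to 2.31 Å at the end. Which angles open or close at Cu3? At the transition state the angle C1-Cu3-Br2 is 59°, at the end 89°. The angle N4-Cu3-C1 is 93° in the transition structure and 85° at the end. OrbMol v2 imitates ωB97M-V/def2-TZVPD; a small network taught at this level on like steps corrected the electronic energies. At the saddle point Cu3-N4 is 1.96 Å, at the end 1.88 Å. The scale is gas-phase electronic energy, from the first minimum. The step requires a climb of 36.3 kcal/mol to the saddle point. The start is one located arrangement of the partners, in one conformer, which need not be the lowest. The second minimum sits 26.7 kcal/mol above the first. From there the complex faces an activation barrier of 9.6 kcal/mol for the way back. At the end of this step one nitrogen of the chelating ligand is held only loosely by copper.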